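Bonds to make and break in `C[Si](C)(C)[C-:2]([CH:6]=[CH2:9])[N+:8](C)=[CH2:3]>>C[Si](C)(C)[C:2]1=[CH:6][CH2:9][CH2:3][N:8]1C`: make C3-C9, the one new bond; no bond breaks outright, and N8-C3, C6-C9 and C2-C6 each change order. The step drawn here, read from left to right, is a 1,5-electrocyclisation of a C-vinyl azomethine ylide.

Start with the reactant, `[CH2:9]=[CH:6][C-:2]([N+:8](=[CH2:3])C)[Si](C)(C)C`. There is no ring anywhere in it. The five atoms C3, N8, C2, C6 and C9 make up an open chain with a methylene at each end: C3 and C9 each carry two hydrogens. N8 carries the formal positive charge. It holds a methyl group, a double bond to C3 and a single bond to C2. Its neighbour C2 carries the formal negative charge and has no hydrogen; its three bonds go to N8, to the silicon of the trimethylsilyl group and to C6. C6 has one hydrogen and belongs to the vinyl group, doubly bonded to C9. The two formal charges cancel, and the molecule as a whole is neutral.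

Now the changes, as drawn. C3-C9 forms between the two methylene ends of the chain. N8-C3 drops to a single bond. C6-C9 drops to a single bond. C2-C6 rises to a double bond. No hydrogen moves from one atom to another, and the trimethylsilyl group and the methyl group on N8 stay where they are.

The product, `C[N:8]1[CH2:3][CH2:9][CH:6]=[C:2]1[Si](C)(C)C`, has a new five-membered ring of N8, C2, C6, C9 and C3, drawn with no formal charges. Its one double bond lies in the ring and its silicon-bearing carbon, C2, is one end of that double bond.

Geometries from B3LYP-D3(BJ)/def2-SVP; on them electronic energies in the gas phase, barriers from the reactant at its lowest located minimum. This step's barrier reads 9.2 kcal/mol at B3LYP-D3(BJ)/def2-SVP and 8.5 kcal/mol at ωB97M-V/def2-TZVP, a move by -0.7 kcal/mol. Over 93 steps of the class, computed alike, that change has a median of -1.6 kcal/mol; its middle eight tenths run from -1.9 kcal/mol to -0.6 kcal/mol: this step lies inside that span. A next step of this class computed alike: its barrier at B3LYP-D3(BJ)/def2-SVP plus the class's median, give or take 1.0 kcal/mol, is what to expect at ωB97M-V/def2-TZVP: it held in eight of ten or more of these steps. For this step too the sum came within the allowance: 7.6 kcal/mol, 0.9 kcal/mol from its barrier at ωB97M-V/def2-TZVP; taken as it is, the barrier at B3LYP-D3(BJ)/def2-SVP misses that at ωB97M-V/def2-TZVP by 0.7 kcal/mol; this step is itself among the 93 steps counted.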